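The cyano member: `N#C[C:7]#[N+:1][O-:9].CC(=O)/[CH:8]=[CH:6]/Cl>>CC(=O)[C@H:8]1[O:9][N:1]=[C:7](C#N)[C@@H:6]1Cl`. The bromo member: `Br[C:7]#[N+:1][O-:9].CC(=O)/[CH:8]=[CH:6]/Cl>>CC(=O)[C@H:8]1[O:9][N:1]=[C:7](Br)[C@@H:6]1Cl`. Read from left to right, both reactions drawn here are of one class: each is a 1,3-dipolar cycloaddition of a nitrile oxide to an alkene.

One group separates the two drawings: the substituent on C7 of the nitrile oxide, a cyano group in the cyano member and a bromine atom in the bromo member. Every other atom is common to both. The nitrile oxide is built on a three-atom unit: C7 triply bonded to N1, N1 carrying a positive charge, and O9 on N1 carrying a negative one. The partner in both reactions is one small ketone, with an acetyl group on C8 of the carbon-carbon double bond C6-C8, a chlorine atom on C6, and these two substituents drawn trans. In both members two new bonds form, C7-C6 and O9-C8, and no bond breaks outright. C6-C8 drops to a single bond, and C7-N1 is triple on the left of the arrow and double on the right. C7 takes part in one of the new bonds, so the changed group stands directly on a reacting atom. Each product is a five-membered ring of C8, O9, N1, C7 and C6, with a double bond between N1 and C7. The ring keeps the acetyl group on C8, the chlorine on C6 and the member's own group on C7.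

Each structure is the one optimised at B3LYP-D3(BJ)/def2-SVP, whatever the level of its energy; two barriers that lie 1.0 kcal/mol or less apart count as too close to call; both members' barriers are counted from the separated molecules; every barrier below is an electronic energy in the gas phase. The cyano member's barrier stands at 9.8 kcal/mol and the bromo member's at 4.2 kcal/mol at B3LYP-D3(BJ)/def2-SVP; the bromo member's is the lower by 5.6 kcal/mol. The cyano member comes to a barrier of 13.2 kcal/mol at ωB97M-V/def2-TZVP, the bromo member to one of 9.0 kcal/mol; the gap is 4.2 kcal/mol, and the lower barrier is the bromo member's. Set against B3LYP-D3(BJ)/def2-SVP, ωB97M-V/def2-TZVP moves the cyano member's barrier by +3.4 kcal/mol and the bromo member's by +4.8 kcal/mol; the gap, the bromo member's barrier less the cyano member's, goes from -5.6 kcal/mol to -4.2 kcal/mol: a move of 1.4 kcal/mol. With 781 pairs of 884 reactions of this class counted, a barrier's move has a median size of 4.8 kcal/mol, a gap's move one of 0.3 kcal/mol, and eight of ten gaps move by no more than 0.6 kcal/mol; counted over the 445 pairs whose gap is called at B3LYP-D3(BJ)/def2-SVP: the same order at ωB97M-V/def2-TZVP in 409, the other order in none, too close to call in 36; this pair is one of those counted. If a further pair of this class is in question, what the gap is at B3LYP-D3(BJ)/def2-SVP serves as the estimate at ωB97M-V/def2-TZVP, and eight of ten stay within 0.6 kcal/mol of that; against a gap's 0.3 kcal/mol, a barrier's own median move is 4.8 kcal/mol: twice as much or more; what is counted is what the change of level does to a pair's gap, not the error of either level. The gap of this pair moves by 1.4 kcal/mol, which lies beyond the 0.6 kcal/mol that covers eight cases of ten; the order of the two holds, with the bromo member the lower at B3LYP-D3(BJ)/def2-SVP as at ωB97M-V/def2-TZVP.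

How often such an estimate holds was counted on some computed cases of the class; for further cases it may hold less often.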